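The bonds to be made in `FC(F)[C:9]#[N+:1][S-:3].FC(F)(F)/[N:6]=[CH:4]/c1ccccc1>>FC(F)[C:9]1=[N:1][S:3][N:6](C(F)(F)F)[C@@H:4]1c1ccccc1` are C9-C4 and S3-N6. Nothing is cut outright in the drawing. C4-N6 drops to a single bond, and C9-N1, a triple bond on the left, stands as a double bond on the right. The left-hand partner carries a positive formal charge on N1 and a negative one on S3, and its C9 bears the difluoromethyl group. In the other partner, C4 bears the phenyl ring and a hydrogen, and N6 bears the trifluoromethyl group. Both formal charges are gone in the product. The product carries a five-membered ring with one sulfur, two nitrogens and two carbons. The step drawn here, read from left to right, is a 1,3-dipolar cycloaddition of a nitrile sulfide to an imine. This way round is computed here as a rival to the other one; whether partners of these two kinds take it in an experiment is not said here.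

Several questions stand open. How high is the saddle point between the separated molecules and the ring? Is that height one number, or does it move when the level of theory is changed on the same geometries? What happens to it in a continuum medium? And how far down does the step lead?

Energies are given in electronic energy at ωB97M-V/def2-TZVP//B3LYP-D3(BJ)/def2-SVP in the gas phase, unless something else is named, and a barrier is counted from the separated molecules. On that footing, the calculation arrives at a barrier of 9.2 kcal/mol in electronic energy above the separated molecules at ωB97M-V/def2-TZVP//B3LYP-D3(BJ)/def2-SVP in the gas phase. That figure belongs to one saddle point. With the saddle point and the minima on both sides kept as optimised at B3LYP-D3(BJ)/def2-SVP, the barrier in electronic energy above the separated molecules in the gas phase comes to 4.3 kcal/mol at B3LYP-D3(BJ)/def2-SVP, 15.6 kcal/mol at B3LYP/6-31G(d), 8.1 kcal/mol at ωB97X-D/def2-SVP and 9.2 kcal/mol at ωB97M-V/def2-TZVP.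

How far do two of these stand from the level that supplied the geometries? In one comparison, set against B3LYP-D3(BJ)/def2-SVP, B3LYP/6-31G(d)//B3LYP-D3(BJ)/def2-SVP raises the barrier, counted from the separated molecules, by 11.3 kcal/mol, both in electronic energy in the gas phase. In the second comparison, set against B3LYP-D3(BJ)/def2-SVP, ωB97X-D/def2-SVP//B3LYP-D3(BJ)/def2-SVP raises the barrier, counted from the separated molecules, by 3.8 kcal/mol, both in electronic energy in the gas phase.

The medium comes last. Two solvents appear, each under two continuum models. For the one solvent, going from the gas phase to a conductor-like polarizable continuum model of acetonitrile at B3LYP-D3(BJ)/def2-SVP, in electronic energy, raises the barrier, counted from the separated molecules, by 2.7 kcal/mol. With the second model for that solvent, going from the gas phase to the SMD (solvation model based on density) continuum model of acetonitrile at B3LYP-D3(BJ)/def2-SVP, in electronic energy, raises the barrier, counted from the separated molecules, by 3.5 kcal/mol. For the other solvent, going from the gas phase to a conductor-like polarizable continuum model of toluene at B3LYP-D3(BJ)/def2-SVP, in electronic energy, raises the barrier, counted from the separated molecules, by 1.4 kcal/mol. With its second model, going from the gas phase to the SMD (solvation model based on density) continuum model of toluene at B3LYP-D3(BJ)/def2-SVP, in electronic energy, raises the barrier, counted from the separated molecules, by 2.8 kcal/mol.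

That leaves the product end of the path. The step has a reaction energy of -22.5 kcal/mol in electronic energy between the minima at the two ends of the path at B3LYP-D3(BJ)/def2-SVP in the gas phase. The calculation closes on a reaction energy of -35.6 kcal/mol in electronic energy between the minima at the two ends of the path at ωB97M-V/def2-TZVP//B3LYP-D3(BJ)/def2-SVP in the gas phase.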